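In `C[Si](C)(C)[C@@H:5]1[C:8](=O)[CH:6]=[C:3]1C1CC1>>C[Si](C)(C)/[CH:5]=[C:3](\C1CC1)[CH:6]=[C:8]=O`, the bond C8-C5 has to break. No new bond between two separate atoms is drawn on the product side; the other changes are changes of order along the atoms of the old ring. C8-C6 rises to a double bond, C3-C5 rises to a double bond, and C6-C3 drops to a single bond.

The reactant carries a four-membered ring with a carbonyl group in it. C5 bears the trimethylsilyl group and one hydrogen, C3 bears the cyclopropyl group, C6 bears one hydrogen, and C8 bears the oxygen. In the product the ring is gone, and the open chain ends at C8 with its oxygen. As drawn, from left to right, this step is an electrocyclic ring opening of a cyclobutenone to a vinylketene.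

How high is the saddle point of this step, and how do the two sides compare? The saddle point and the minima on both sides were optimised at B3LYP-D3(BJ)/def2-SVP, the geometry's own level. Every other level named here is a single point on those geometries. Energies are given in electronic energy at B3LYP-D3(BJ)/def2-SVP in the gas phase, unless something else is named, and a barrier is counted from the reactant at its lowest located minimum. For this step the calculation finds a barrier in electronic energy above the reactant at its lowest located minimum at B3LYP-D3(BJ)/def2-SVP in the gas phase that comes to 25.1 kcal/mol. Between reactant and product stands a reaction energy in electronic energy between the separate, relaxed molecules of the two sides at B3LYP-D3(BJ)/def2-SVP in the gas phase that comes to 1.8 kcal/mol.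

That settles the numbers at one level. How far do they differ at another, on the very same structures?

Take M06-2X/6-31G(d), where both the functional and the basis set are new. What does it give for the climb to this saddle point? This level's answer is a barrier in electronic energy above the reactant at its lowest located minimum at M06-2X/6-31G(d)//B3LYP-D3(BJ)/def2-SVP in the gas phase that comes to 28.9 kcal/mol. For the two sides it yields a reaction energy in electronic energy between the separate, relaxed molecules of the two sides at M06-2X/6-31G(d)//B3LYP-D3(BJ)/def2-SVP in the gas phase that comes to 3.6 kcal/mol. In electronic energy in the gas phase, the change from B3LYP-D3(BJ)/def2-SVP to M06-2X/6-31G(d)//B3LYP-D3(BJ)/def2-SVP raises the barrier, counted from the reactant at its lowest located minimum, by 3.8 kcal/mol.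

The next name on the list again brings a new functional and a new basis set. What does the step cost there? The saddle point stands at a barrier in electronic energy above the reactant at its lowest located minimum at ωB97X-D/6-311+G(d,p)//B3LYP-D3(BJ)/def2-SVP in the gas phase that comes to 29.0 kcal/mol. Reactant and product are separated by a reaction energy in electronic energy between the separate, relaxed molecules of the two sides at ωB97X-D/6-311+G(d,p)//B3LYP-D3(BJ)/def2-SVP in the gas phase that comes to 4.8 kcal/mol. In electronic energy in the gas phase, the change from B3LYP-D3(BJ)/def2-SVP to ωB97X-D/6-311+G(d,p)//B3LYP-D3(BJ)/def2-SVP raises the barrier, counted from the reactant at its lowest located minimum, by 3.9 kcal/mol.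

One question remains: what happens when the functional of that last level stays and only its basis set is exchanged for the one used in the optimisation? Here the step has a barrier in electronic energy above the reactant at its lowest located minimum at ωB97X-D/def2-SVP//B3LYP-D3(BJ)/def2-SVP in the gas phase that comes to 30.2 kcal/mol. The two sides show a reaction energy in electronic energy between the separate, relaxed molecules of the two sides at ωB97X-D/def2-SVP//B3LYP-D3(BJ)/def2-SVP in the gas phase that comes to 6.5 kcal/mol. In electronic energy in the gas phase, the change from B3LYP-D3(BJ)/def2-SVP to ωB97X-D/def2-SVP//B3LYP-D3(BJ)/def2-SVP raises the barrier, counted from the reactant at its lowest located minimum, by 5.1 kcal/mol.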